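The bonds to settle in `Fc1c(F)c(F)c(/[CH:5]=[CH:3]/[CH2:6][B:7](Cl)Cl)c(F)c1F>>Fc1c(F)c(F)c([C@H:5]([CH:3]=[CH2:6])[B:7](Cl)Cl)c(F)c1F`: B7-C5 forms, B7-C6 breaks. The step drawn here, read from left to right, is a 1,3-borotropic shift of an allylboron compound.

Left-hand molecule, `Fc1c(F)c(F)c(/[CH:5]=[CH:3]/[CH2:6][B:7](Cl)Cl)c(F)c1F`: a three-carbon chain with a benzene ring at one end and boron at the other. The ring carries five fluorines, one on every ring carbon except the one joined to the chain, and that is a pentafluorophenyl group. The ring is attached at C5, a carbon with one hydrogen, double-bonded to C3, which also has one hydrogen. This double bond is drawn trans, with the ring on C5 and C6 on C3 on opposite sides. C6 is a methylene carbon, singly bonded to C3 and to B7. B7 has three neighbours: C6 and two chlorines.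

Right-hand molecule, `[CH2:6]=[CH:3][C@H:5]([B:7](Cl)Cl)c1c(F)c(F)c(F)c(F)c1F`: an isomer of the left-hand one. Boron passes from C6 to C5. C3-C5 drops to a single bond, and C6-C3 rises to a double bond. C6 is now a methylene end, with two hydrogens and C3 as its only heavy neighbour, and the chain end is a vinyl group. C5 now bears four different groups: the pentafluorophenyl ring, a hydrogen, B7 and C3. It is a stereocentre, drawn as one configuration, whereas the left-hand molecule has none.

Both levels are run on one set of geometries, from B3LYP-D3(BJ)/def2-SVP; all energies are electronic energies in the gas phase; a reaction energy is the difference between the reactant and the product, each at its lowest located minimum. The reaction energy of this step is 7.3 kcal/mol at B3LYP/def2-SVP, 4.8 kcal/mol at B3LYP-D3(BJ)/def2-SVP; the shift is -2.5 kcal/mol. Over 211 counted steps of this class, the median shift is -1.9 kcal/mol and eight of ten fall between -2.9 kcal/mol and -0.8 kcal/mol; among those counted, this step lies inside that span. Given a further step of the class, the reaction energy at B3LYP-D3(BJ)/def2-SVP is estimated as the one at B3LYP/def2-SVP less 1.9 kcal/mol, allowing 1.1 kcal/mol, that span's farthest reach from its median; such a margin covers the move from one level to the other and says nothing of the error left at the second. Applied to this step, the rule turns 7.3 kcal/mol into 5.4 kcal/mol (less 1.9 kcal/mol), against 4.8 kcal/mol at B3LYP-D3(BJ)/def2-SVP; 0.6 kcal/mol apart, inside the margin.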